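`C[C@@:4]12CC[C@@H:6]([N:9]=[N:2]1)[N:8]=[N:5]2`

Study notes on this bicyclic cage. The bridgehead C4 carries a methyl group, and the bridgehead C6 carries a hydrogen. C4 is bonded to N2 and N5, and C6 is bonded to N9 and N8. N2 is double-bonded to N9, N5 is double-bonded to N8, and a bridge of two methylene groups joins the same two bridgeheads.

The step as drawn: `C[C@@:4]12CC[C@@H:6]([N:9]=[N:2]1)[N:8]=[N:5]2>>C[C:4]1=[N:2][N:9]=[CH:6]CC1.[N:8]#[N:5]`.

The step drawn here, read from left to right, is a retro-Diels-Alder loss of dinitrogen from the bicyclic adduct of an azine and an alkene.

Reading the two sides, C4-N5 and N8-C6 break, and the pair N5 and N8 leaves as dinitrogen. C4-N2 and C6-N9 rise to double bonds, N5-N8 rises to a triple bond, and N9-N2 drops to a single bond. What stays behind is a six-membered ring that still bears the methyl group.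

How high is the climb, and how far down does the step go? The forecaster pictured a cage loaded with repulsion between the facing azo bridges. It reasoned that losing dinitrogen would make the fragmentation easy. It expected a downhill reaction energy, driven by dinitrogen formation, release of the cage and new conjugation in the product ring.

Time to put energies on this. Unless something else is named, an energy here is an electronic energy at ωB97M-V/def2-TZVP on geometries from B3LYP-D3(BJ)/def2-SVP in the gas phase, and a barrier is counted from the reactant at its lowest located minimum.

The saddle point stands at a barrier of 12.9 kcal/mol in electronic energy above the reactant at its lowest located minimum at ωB97M-V/def2-TZVP//B3LYP-D3(BJ)/def2-SVP in the gas phase.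

The blind forecast of 22.0 kcal/mol for the barrier in electronic energy above the reactant at its lowest located minimum at ωB97M-V/def2-TZVP//B3LYP-D3(BJ)/def2-SVP in the gas phase lies 9.1 kcal/mol over the calculated value.

That was the bare electronic energy, so on to the other kinds. Zero-point energy comes in with a barrier of 11.0 kcal/mol in electronic energy with zero-point energy above the reactant at its lowest located minimum at ωB97M-V/def2-TZVP//B3LYP-D3(BJ)/def2-SVP in the gas phase. Next on the list, the calculation has a barrier of 11.3 kcal/mol in enthalpy above the reactant at its lowest located minimum at ωB97M-V/def2-TZVP//B3LYP-D3(BJ)/def2-SVP in the gas phase. The first free-energy figure is a barrier of 10.7 kcal/mol in free energy (harmonic, 1 atm) above the reactant at its lowest located minimum at ωB97M-V/def2-TZVP//B3LYP-D3(BJ)/def2-SVP in the gas phase. The low-mode treatment gives a barrier of 10.7 kcal/mol in free energy (low modes after Grimme, 1 atm) above the reactant at its lowest located minimum at ωB97M-V/def2-TZVP//B3LYP-D3(BJ)/def2-SVP in the gas phase.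

The standard state of a free energy for dissolved species is the reference concentration at which each species is counted, in place of a reference gas pressure. With that state, the saddle point comes out at a barrier of 10.7 kcal/mol in free energy (harmonic, 1 M) above the reactant at its lowest located minimum at ωB97M-V/def2-TZVP//B3LYP-D3(BJ)/def2-SVP in the gas phase. Both changes at once leave a barrier of 10.7 kcal/mol in free energy (low modes after Grimme, 1 M) above the reactant at its lowest located minimum at ωB97M-V/def2-TZVP//B3LYP-D3(BJ)/def2-SVP in the gas phase.

Now the same geometries under other functionals and basis sets. The barrier in electronic energy above the reactant at its lowest located minimum in the gas phase, always with the saddle point and the minima on both sides as optimised at B3LYP-D3(BJ)/def2-SVP, comes to 9.8 kcal/mol at B3LYP-D3(BJ)/def2-SVP, 11.9 kcal/mol at M06-2X/6-311+G(d,p), 12.6 kcal/mol at M06-2X/6-31G(d), 13.3 kcal/mol at ωB97X-D/6-311+G(d,p) and 12.9 kcal/mol at ωB97M-V/def2-TZVP. Step by step, going from B3LYP-D3(BJ)/def2-SVP to M06-2X/6-311+G(d,p)//B3LYP-D3(BJ)/def2-SVP, in electronic energy in the gas phase, raises the barrier, counted from the reactant at its lowest located minimum, by 2.1 kcal/mol. Going from B3LYP-D3(BJ)/def2-SVP to M06-2X/6-31G(d)//B3LYP-D3(BJ)/def2-SVP, in electronic energy in the gas phase, raises the barrier, counted from the reactant at its lowest located minimum, by 2.8 kcal/mol. Going from B3LYP-D3(BJ)/def2-SVP to ωB97X-D/6-311+G(d,p)//B3LYP-D3(BJ)/def2-SVP, in electronic energy in the gas phase, raises the barrier, counted from the reactant at its lowest located minimum, by 3.5 kcal/mol.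

Last question: where does the step lead?

The path ends with a reaction energy of -37.0 kcal/mol in electronic energy between the minima at the two ends of the path at ωB97M-V/def2-TZVP//B3LYP-D3(BJ)/def2-SVP in the gas phase.

The calculation also has a reaction energy of -35.0 kcal/mol in electronic energy between the minima at the two ends of the path at B3LYP-D3(BJ)/def2-SVP in the gas phase.

Next comes a reaction energy of -35.4 kcal/mol in electronic energy between the separate, relaxed molecules of the two sides at ωB97M-V/def2-TZVP//B3LYP-D3(BJ)/def2-SVP in the gas phase.

The blind forecast of -50.0 kcal/mol for the reaction energy in electronic energy between the separate, relaxed molecules of the two sides at ωB97M-V/def2-TZVP//B3LYP-D3(BJ)/def2-SVP in the gas phase lies 14.6 kcal/mol under the calculated value.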